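`C[N:9]=[N+:6]=[N-:2].C[C:3]1=[C:8](C)C(=O)OC1=O>>C[N:9]1[N:6]=[N:2][C@:8]2(C)C(=O)OC(=O)[C@:3]12C`

`N#CC[N:9]=[N+:6]=[N-:2].C[C:3]1=[C:8](C)C(=O)OC1=O>>C[C@:3]12C(=O)OC(=O)[C@@:8]1(C)[N:2]=[N:6][N:9]2CC#N`

The two reactions drawn here belong to one class: read from left to right, each is a 1,3-dipolar cycloaddition of an azide to an alkene.

The methyl member and the cyanomethyl member differ in one group, the one on N9: a methyl group in the methyl member, and in the cyanomethyl member a methylene carbon on N9 that bears a cyano group. The rest of the drawing is shared. Each azide is an unbranched chain of three nitrogens, N9 bonded to N6 and N6 bonded to N2, with the formal positive charge on N6 and the formal negative charge on N2. The partner is the same in both reactions: a cyclic anhydride, a ring of five atoms made up of C3, C8, two carbonyl carbons and the ring oxygen. C3 and C8 are joined by the ring's carbon-carbon double bond, and each of them bears a methyl group and one carbonyl carbon.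

Two bonds form, N9-C3 and N2-C8. N9-N6 drops to a single bond, and C3-C8 drops to a single bond. N6-N2 is drawn double on both sides. No bond breaks as drawn.

Note the position: the varied group sits directly on N9, an atom that takes a new bond. In the cyanomethyl member the cyano group stands on the methylene, one carbon away from N9.

Each product is a triazoline, a new ring of five atoms (N9, N6, N2, C8, C3) fused to the anhydride ring, the two rings sharing C3 and C8. The formal charges are gone, and N9 carries C3, N6 and the varied group.

Either member's barrier starts from the separated molecules; no structure is optimised anew for either level: the geometries are those of B3LYP-D3(BJ)/def2-SVP; the barriers are told in electronic energy, in the gas phase; which barrier is the lower is said only for gaps over 1.0 kcal/mol.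

The methyl member comes to a barrier of 11.9 kcal/mol at B3LYP-D3(BJ)/def2-SVP, the cyanomethyl member to one of 12.6 kcal/mol; at 0.7 kcal/mol apart the two are too close to call.

At ωB97M-V/def2-TZVP the barrier is 17.7 kcal/mol for the methyl member and 19.4 kcal/mol for the cyanomethyl member; the gap is 1.7 kcal/mol, and the lower barrier is the methyl member's.

Going from B3LYP-D3(BJ)/def2-SVP to ωB97M-V/def2-TZVP, the barrier of the methyl member moves by +5.8 kcal/mol, that of the cyanomethyl member by +6.8 kcal/mol; the gap, the cyanomethyl member's barrier less the methyl member's, goes from +0.7 kcal/mol to +1.7 kcal/mol: a move of 1.0 kcal/mol.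

For the 490 pairs counted in this class, which 505 reactions make up, a barrier's move has a median size of 6.2 kcal/mol, a gap's move one of 0.4 kcal/mol, and eight of ten gaps move by no more than 0.8 kcal/mol; where the gap is called at B3LYP-D3(BJ)/def2-SVP, in 278 pairs, the order holds at ωB97M-V/def2-TZVP in 240, turns in none and is too close to call in 38; this pair is among those counted.

For a further pair of this class, the gap at B3LYP-D3(BJ)/def2-SVP stands for the gap at ωB97M-V/def2-TZVP, give or take 0.8 kcal/mol in eight cases of ten; a single barrier is another matter: its median move, 6.2 kcal/mol, is at least twice the gap's, 0.4 kcal/mol; the 0.8 kcal/mol comes from the spread of the gaps' moves and holds nothing of the error of either level.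

Worked on this pair: a move of 1.0 kcal/mol, beyond the 0.8 kcal/mol that eight of ten keep; too close to call at B3LYP-D3(BJ)/def2-SVP, the pair's order is called at ωB97M-V/def2-TZVP: the methyl member has the lower barrier.

How often such an estimate holds was counted on some computed cases of the class; for further cases it may hold less often.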